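What is the barrier of this step, and how does its value vary with the kind of energy, the level of theory and the medium? The step as drawn is `CC[C:1](/[CH:7]=[N:5]/c1cccc(Cl)c1)=[N+:6]=[N-:8]>>CC[c:1]1[cH:7][n:5](-c2cccc(Cl)c2)[n:8][n:6]1`. C1 carries the ethyl group and the diazo unit, in which N6 bears the formal positive charge and the terminal N8 the formal negative charge. C7 bears one hydrogen and links C1 to the imine nitrogen N5. N5 carries an aryl ring with chlorine in the meta position. The product holds a five-membered ring. N5-N8 forms, C7-C1 rises to a double bond, and N5-C7 and C1-N6 drop to single bonds. The step drawn here, read from left to right, is a ring closure of an alpha-diazoimine to a 1,2,3-triazole.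

From the structures the forecaster reasoned that the closure should be easy. The terminal nitrogen N8 should carry substantial negative charge, and the lone pair of N5 should act as a nucleophile. The main cost was expected to lie in bending the diazo unit and rehybridising N5. The aryl group on N5 and its chlorine should withdraw some electron density, so the barrier should stand somewhat above that of a bare alkyl case, but the closure should remain easy. The forecaster expected a strong release of energy on going from a reactive diazo compound to an aromatic triazole ring. It reasoned that a new sigma bond and aromatic stabilisation would outweigh the delocalisation lost from the open chain.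

How high is the climb? For the numbers, what follows is electronic energy at ωB97M-V/def2-TZVP on geometries from B3LYP-D3(BJ)/def2-SVP in the gas phase, with each barrier counted from the minimum at the reactant end of the path, wherever nothing else is named. The calculation gives a barrier of 9.2 kcal/mol in electronic energy above the minimum at the reactant end of the path at ωB97M-V/def2-TZVP//B3LYP-D3(BJ)/def2-SVP in the gas phase. The blind forecast of 10.0 kcal/mol for the barrier in electronic energy above the minimum at the reactant end of the path at ωB97M-V/def2-TZVP//B3LYP-D3(BJ)/def2-SVP in the gas phase lies 0.8 kcal/mol over the calculated value and counts as a hit.

The kinds of energy come next, starting from that bare electronic value. With zero-point energy included, the step has a barrier of 9.0 kcal/mol in electronic energy with zero-point energy above the minimum at the reactant end of the path at ωB97M-V/def2-TZVP//B3LYP-D3(BJ)/def2-SVP in the gas phase. The enthalpy counterpart is a barrier of 8.4 kcal/mol in enthalpy above the minimum at the reactant end of the path at ωB97M-V/def2-TZVP//B3LYP-D3(BJ)/def2-SVP in the gas phase. Free energy in the harmonic treatment comes to a barrier of 9.9 kcal/mol in free energy (harmonic, 1 atm) above the minimum at the reactant end of the path at ωB97M-V/def2-TZVP//B3LYP-D3(BJ)/def2-SVP in the gas phase. A change of standard state brings a barrier of 9.9 kcal/mol in free energy (harmonic, 1 M) above the minimum at the reactant end of the path at ωB97M-V/def2-TZVP//B3LYP-D3(BJ)/def2-SVP in the gas phase. The treatment of low modes after Grimme gives each vibration an entropy between that of a harmonic oscillator and that of a free rotor, closer to the rotor the softer the vibration, while zero-point energy and enthalpy stay harmonic. That treatment gives a barrier of 9.7 kcal/mol in free energy (low modes after Grimme, 1 atm) above the minimum at the reactant end of the path at ωB97M-V/def2-TZVP//B3LYP-D3(BJ)/def2-SVP in the gas phase. Its counterpart for the other standard state is a barrier of 9.7 kcal/mol in free energy (low modes after Grimme, 1 M) above the minimum at the reactant end of the path at ωB97M-V/def2-TZVP//B3LYP-D3(BJ)/def2-SVP in the gas phase.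

The same geometries can also be evaluated at other levels. On the geometries optimised at B3LYP-D3(BJ)/def2-SVP, the saddle point's and those of the minima on both sides, the barrier in electronic energy above the minimum at the reactant end of the path in the gas phase comes to 7.1 kcal/mol at B3LYP-D3(BJ)/def2-SVP, 7.4 kcal/mol at B3LYP/6-31G(d), 6.9 kcal/mol at B3LYP-D3(BJ)/6-31G(d), 8.4 kcal/mol at B3LYP-D3(BJ)/def2-TZVP and 9.2 kcal/mol at ωB97M-V/def2-TZVP. Each can be set against the level of the geometries. From B3LYP-D3(BJ)/def2-SVP to B3LYP/6-31G(d)//B3LYP-D3(BJ)/def2-SVP the barrier, counted from the minimum at the reactant end of the path, moves by 0.3 kcal/mol: the two values count as about the same; both barriers are in electronic energy in the gas phase. From B3LYP-D3(BJ)/def2-SVP to B3LYP-D3(BJ)/6-31G(d)//B3LYP-D3(BJ)/def2-SVP the barrier, counted from the minimum at the reactant end of the path, moves by 0.2 kcal/mol: the two values count as about the same; both barriers are in electronic energy in the gas phase. From B3LYP-D3(BJ)/def2-SVP to B3LYP-D3(BJ)/def2-TZVP//B3LYP-D3(BJ)/def2-SVP the barrier, counted from the minimum at the reactant end of the path, rises by 1.3 kcal/mol; both barriers are in electronic energy in the gas phase.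

The continuum solvents come last. Going from the gas phase to a conductor-like polarizable continuum model of acetonitrile at B3LYP-D3(BJ)/def2-SVP, in electronic energy, moves the barrier, counted from the minimum at the reactant end of the path, by 0.9 kcal/mol: the two values count as about the same. Going from the gas phase to the SMD (solvation model based on density) continuum model of acetonitrile at B3LYP-D3(BJ)/def2-SVP, in electronic energy, moves the barrier, counted from the minimum at the reactant end of the path, by 0.2 kcal/mol: the two values count as about the same. The second solvent comes next. Going from the gas phase to a conductor-like polarizable continuum model of toluene at B3LYP-D3(BJ)/def2-SVP, in electronic energy, moves the barrier, counted from the minimum at the reactant end of the path, by 0.5 kcal/mol: the two values count as about the same. Going from the gas phase to the SMD (solvation model based on density) continuum model of toluene at B3LYP-D3(BJ)/def2-SVP, in electronic energy, moves the barrier, counted from the minimum at the reactant end of the path, by 0.2 kcal/mol: the two values count as about the same.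

The step ends with a -19.8 kcal/mol reaction energy in electronic energy between the minima at the two ends of the path at B3LYP-D3(BJ)/def2-SVP in the gas phase. The closure shows a -24.8 kcal/mol reaction energy in electronic energy between the minima at the two ends of the path at ωB97M-V/def2-TZVP//B3LYP-D3(BJ)/def2-SVP in the gas phase. The blind forecast of -36.0 kcal/mol for the reaction energy in electronic energy between the minima at the two ends of the path at ωB97M-V/def2-TZVP//B3LYP-D3(BJ)/def2-SVP in the gas phase lies 11.2 kcal/mol under the calculated value.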